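Start with the groups around sulfur in `O=[S:1]1(=O)[CH2:9][CH:8]=[CH:6][CH:3]=[C:2](c2ccccn2)[CH2:4]1>>O=[S:1]=O.c1ccc([C:2](/[CH:3]=[CH:6]\[CH:8]=[CH2:9])=[CH2:4])nc1`: S1 carries two oxygens and stands in a seven-membered ring, bonded to the methylene carbons C4 and C9.

As drawn, from left to right, this step is a cheletropic loss of sulfur dioxide from a 2,7-dihydrothiepine 1,1-dioxide to a hexa-1,3,5-triene whose middle double bond is cis along the chain.

C9 carries two hydrogens and is bonded to S1 and to the ring carbon C8. C4 also carries two hydrogens, and it is bonded to S1 and to C2. C2 is the one ring carbon with a substituent: a pyridine ring, joined through the carbon next to its nitrogen. C8, C6 and C3 each carry one hydrogen. The ring double bonds are C8-C6 and C3-C2, linked by the single bond C6-C3. Seen from the carbons, the ring is a chain of six atoms, C9, C8, C6, C3, C2 and C4, with sulfur closing its two ends.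

In the step, C9-S1 breaks and C4-S1 breaks: two bonds are lost, both at the same sulfur, and S1 is set free with its two oxygens as a small molecule of its own. Along the chain, C9-C8 rises to a double bond, C8-C6 drops to a single bond, C6-C3 rises to a double bond, C3-C2 drops to a single bond, and C2-C4 rises to a double bond. The new molecule is an open chain: C9 and C4 are now methylene ends with no bond to sulfur, and the pyridine ring stands on C2, which is doubly bonded to C4.

In this class one molecule passes through the saddle point; its barriers here are measured from the reactant at its lowest located minimum, at B3LYP-D3(BJ)/def2-SVP, on that level's own geometries and harmonic frequencies, the gas ideal at 1 atm, 298.15 K. To the electronic barrier are added the changes in zero-point energy and thermal enthalpy and the entropy term, which is minus the temperature times the change in entropy. In free energy the barrier of this step reads 16.2 kcal/mol, in electronic energy 20.0 kcal/mol: they differ by the correction, -3.8 kcal/mol. Taken alone the entropy term amounts to -1.6 kcal/mol; with one molecule, translation is kept and rotation nearly so, and what changes is vibration. 109 steps of the class are counted: their median correction is -4.0 kcal/mol, and four of five run from -4.7 kcal/mol to -3.1 kcal/mol; this step's correction lies inside that range. To estimate a further step of this class, take 4.0 kcal/mol off its electronic barrier and expect to be within 0.9 kcal/mol, as for at least four in five counted steps. Here: 20.0 kcal/mol less 4.0 kcal/mol leaves 16.0 kcal/mol, against 16.2 kcal/mol computed: 0.2 kcal/mol apart, inside the margin. On the same geometries the more reliable ωB97M-V/def2-TZVP gives this step an electronic barrier of 36.9 kcal/mol.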